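A: Start with what the forecaster had: the two structures, the bonds that change, the level and the medium. It had no number from the calculation. The step in front of it was `C[C:1](=O)[N:5](C)/[C:4](C)=[N:3]/c1ccncc1>>C[C:1](=O)[N:3](c1ccncc1)/[C:4](C)=[N:5]/C`.

A: The step drawn here, read from left to right, is a 1,3-shift of an acyl group between the two nitrogens of an amidine.

B: Walk me through the left-hand structure.

A: C1 is the acetyl carbon, and it is bonded to N5, which also carries a methyl group. N5 is bonded to C4, which bears a methyl group of its own. C4 is double-bonded to N3, and N3 carries the pyridyl ring.

B: And what must change?

A: C1-N5 breaks and C1-N3 forms. C4-N3 drops to a single bond, and N5-C4 rises to a double bond.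

B: What picture of the transition state did the forecaster draw from that?

A: The forecaster pictured C1 bridging the two nitrogens, with a stretched partial bond to each. It reasoned that sharing one acyl carbon between two similar nitrogens would keep the transition state central.

B: Did it separate the two partial bonds?

A: The forecaster expected C1-N3 to be a little shorter than C1-N5.

B: What did it base the barrier on?

A: The forecaster thought the orbitals at the migrating carbon would align poorly. The nitrogen bearing the pyridyl ring was expected to be a modest nucleophile. The forecaster judged the barrier from those two points.

B: Now the calculation. Where does it put the bond that has to break?

A: The optimised path has C1-N5 measuring 1.42 Å at the reactant end of the path and C1-N5 measuring 1.75 Å at the transition state. The forecast of 2.00 Å for C1-N5 is 0.25 Å longer than the calculated value.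

B: And the bond that has to form?

A: The saddle point has C1-N3 measuring 1.71 Å. The forecast of 1.95 Å for C1-N3 is 0.24 Å longer than the calculated value. The path ends with C1-N3 measuring 1.40 Å at the product end of the path.

B: Put the two side by side for me.

A: C1-N5 at the transition state, 1.75 Å, is longer than C1-N3, 1.71 Å.

B: Lengths are one measure. How far has each bond come?

A: By bond order is meant the Wiberg bond order in the IAO basis, by charge the IAO charge. The two bonds to the acetyl carbon show a C1-N3 bond order of 0.59 at the transition state and a C1-N5 bond order of 0.54. Within the amidine the computed structure has an N5-C4 bond order of 1.50 and a C4-N3 bond order of 1.31.

B: What does that come to as progress along each bond?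

A: C1-N3 has made 52% of its change in bond order, and C1-N5 has made 51% of its change in bond order. C1-N3 and C1-N5 are about equally far along at the transition state, with a synchronicity of 0.99 at the transition state. On average the two forming and breaking bonds stand at 51% of their change in bond order at the transition state.

B: So what is the look of this saddle point?

A: The blind forecast that the transition state would be central holds: this is a central transition state.

B: What happens to the charges on the atoms involved?

A: The incoming nitrogen has N3 with a charge of -0.31 e at the reactant end of the path and N3 with a charge of -0.22 e at the transition state. The departing nitrogen has N5 with a charge of -0.17 e at the reactant end of the path and N5 with a charge of -0.22 e at the transition state. The acetyl carbon has C1 with a charge of 0.43 e at the reactant end of the path and C1 with a charge of 0.45 e at the transition state.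

B: That leaves the energies. How do the two ends of the step compare?

A: What follows is free energy (low modes after Grimme, 1 M) at B3LYP-D3(BJ)/def2-SVP in the gas phase wherever nothing else is named, with each barrier counted from the reactant at its lowest located minimum. The step carries a reaction energy of 6.7 kcal/mol in free energy (low modes after Grimme, 1 M) between the separate, relaxed molecules of the two sides at B3LYP-D3(BJ)/def2-SVP in the gas phase.

B: And how high is the climb to the saddle point?

A: The calculation returns a barrier in free energy (low modes after Grimme, 1 M) above the reactant at its lowest located minimum at B3LYP-D3(BJ)/def2-SVP in the gas phase that comes to 28.9 kcal/mol. The blind forecast of 31.0 kcal/mol for the barrier in free energy (low modes after Grimme, 1 M) above the reactant at its lowest located minimum at B3LYP-D3(BJ)/def2-SVP in the gas phase lies 2.1 kcal/mol over the calculated value.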